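`[RhH2+:6]<-1(<-[P:3](C)(C)C)(<-[OH:5]C)(<-[CH:2]([C@@]2([OH:7])CC(=O)[C@@]3(C(=O)OC)[C@@H](CC[C@]3([C@@H]2C)C)C)=[CH2:8]1)<-[P:1](C)(C)C>>[RhH+:6](<-[OH:5]C)(<-[P:3](C)(C)C)(<-[P:1](C)(C)C)[C@@H:2]([C@@]1([OH:7])CC(=O)[C@]2([C@H](C)CC[C@@]2(C)[C@@H]1C)C(=O)OC)[CH3:8]`

What does the alkene on this rhodium do? Begin at the far end of the drawing, at the methyl ester on a ring-fusion carbon, step past the ketone and its methylene to the ring carbon bearing hydroxyl O7, and go out from there to the vinyl group C2-C8, whose carbons lie side-on against Rh6. At the start Rh6 bears two trimethylphosphine ligands and methanol. Rh6 also carries H6 and a second hydride. The step is an insertion of an alkene into one rhodium-hydrogen bond of a cationic dihydride. At the start the alkene is already lined up with the bond from Rh6 to H6. The neural network potential OrbMol v2 provided both geometries and energies. One arrangement of the ligands was computed.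

A forecaster was given the kind of step, the drawing and a short note on the start, and no number. It reasoned that the cationic rhodium held the alkene mainly through donation to the metal, with modest back-donation, leaving the alkene polarised and ready to accept hydride H6. It took the compact, strongly donating phosphines to make the hydrides fairly electron-rich, and it pictured an early, low saddle point with little reorganisation, the hydrogen moving easily thanks to its non-directional orbital. The bulky ring-bearing substituent on C2 added some strain, the metal ending on the more hindered internal carbon, and this pushed its barrier slightly above that of a simple alkene. For the thermodynamics it weighed the lost metal-hydride bond and side-on hold against a new carbon-hydrogen bond and metal-alkyl bond, and it judged the product an unsaturated cation with a crowded secondary alkyl. It counted on an agostic contact from the new methyl at C8, or weak contact from O7, to recover most of the loss, leaving the product slightly uphill. At the transition state it pictured Rh6-H6 stretched only modestly, the hydrogen staying bridged and strongly bound to the metal.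

OrbMol v2 was fitted to ωB97M-V/def2-TZVPD, and a small network taught at this level on like steps corrected its electronic energies. The complex carries one positive charge, and no counterion was included. Barriers start from the starting form, in gas-phase electronic energy. The computation yields a climb of 3.1 kcal/mol to the saddle point. The barrier rests on one starting conformer. On the barrier the forecaster named 7.0 kcal/mol, which is 3.9 kcal/mol too high. Electronic energies include no zero-point energy, while a hydrogen moves in this step. The step ends 1.5 kcal/mol below its start. The guess for the end minus the start, 2.0 kcal/mol, was 3.5 kcal/mol too high. The product form then faces a return barrier of 4.6 kcal/mol.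

Now follow the atoms. C8-H6 forms, and Rh6-H6 and Rh6-C8 pass into an agostic contact. At the transition state Rh6-H6 comes to 1.62 Å; it is 1.57 Å in the reactant form and 1.84 Å in the product form. The guess for Rh6-H6 at the saddle point, 1.68 Å, was 0.06 Å too long. In the reactant form Rh6-C8 is 2.32 Å, at the saddle point 2.26 Å, in the product form 2.32 Å. In the reactant form C2-C8 is 1.37 Å, at the saddle point 1.42 Å, in the product form 1.50 Å. Rh6-C2 goes from 2.18 Å at the saddle to 2.09 Å in the product form. Rh6-P3 runs from 2.39 Å through 2.34 Å in the transition state to 2.24 Å. Rh6-P1 passes from 2.27 Å through 2.31 Å at the saddle to 2.36 Å. C8-H6 is 1.19 Å in the product form. The drawing omits it, but at the end H6 and C8 are still held by Rh6, an agostic contact. No length is given for C8-H6 at the saddle, where the method is less certain. The distance H5···O7 is 1.8 Å at all three points.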